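The reaction as drawn, `C[C:4]#[N+:3][N-:2]/[C:8](C)=[N:5]/c1ccc(Cl)cc1>>C[c:4]1[n:3][n:2][c:8](C)[n:5]1-c1ccc(Cl)cc1`, carries a methyl group on C4, a second methyl group on C8 and a para-chlorophenyl group on N5. The step drawn here, read from left to right, is a ring closure of an N-imidoyl nitrile imine to a 4H-1,2,4-triazole.

How are the reacting atoms linked in the open chain? They run in the sequence C4, N3, N2, C8, N5. C4 is joined to N3 by a triple bond, and N3 carries the formal positive charge. N2 carries the formal negative charge and stands between N3 and C8. C8 is joined to N5 by a double bond.

Which bonds change? C4-N5 forms and joins the two ends of that chain. C8-N5 drops to a single bond, and N2-C8 rises to a double bond. C4-N3, a triple bond in the reactant, is a double bond in the ring as written with localised bonds.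

What is new in the product? It holds a five-membered ring and no formal charges, and N5 now bears C4 and C8 as ring neighbours beside the para-chlorophenyl group.

Geometries from B3LYP-D3(BJ)/def2-SVP; on them electronic energies in the gas phase, barriers from the reactant at its lowest located minimum. This step's barrier is 6.5 kcal/mol at B3LYP/def2-SVP and 5.2 kcal/mol at B3LYP-D3(BJ)/def2-SVP: it moves by -1.3 kcal/mol. The moves of 65 steps computed alike in its class have the median -1.5 kcal/mol; the middle eight tenths reach from -1.7 kcal/mol to -1.1 kcal/mol: this step lies inside that span. On a next step computed alike the B3LYP/def2-SVP barrier and the class's median together estimate the barrier that B3LYP-D3(BJ)/def2-SVP would give, allowance 0.4 kcal/mol: in the class itself that held for eight of ten or more of the steps. The bare distance between this step's two barriers is 1.3 kcal/mol; after the median is added the sum, 5.0 kcal/mol, stands 0.2 kcal/mol away, within the allowance. This step is itself among the 65 steps counted.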